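`COC(=O)[C:3]#[N+:5][N-:9]C.C=[C:7]=[CH2:4]`

Groups straight off the drawing. C3 carries a methyl ester, attached through its carbonyl carbon, and that is its one substituent. N9 carries one methyl group. N5, between them, has no substituent. On the other partner C7 has no substituent either: it is the central carbon of allene, doubly bonded to C4 on one side and to an unlabelled methylene carbon on the other. C4 is a methylene end with two hydrogens and nothing else.

So the two molecules are the nitrile imine `COC(=O)[C:3]#[N+:5][N-:9]C`, with C3 triply bonded to N5, a formal plus charge on N5 and a formal minus charge on N9, and allene `C=[C:7]=[CH2:4]`, three carbons in a row joined by two double bonds.

The chain of C3, N5 and N9 adds across the double bond between C7 and C4. C3-C7 forms, which puts the ester-bearing carbon on the central allene carbon, and N9-C4 forms, which puts the methyl-bearing nitrogen on the methylene end. In the same step C3-N5 drops to a double bond and C7-C4 drops to a single bond. N9-N5 is drawn single in both structures, and the formal charges are gone from the drawn product.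

The product is `C=[C:7]1[C:3](C(=O)OC)=[N:5][N:9](C)[CH2:4]1`. Its ring has five atoms: C7, C3, N5, N9 and C4. The ester stays on C3, now a ring carbon doubly bonded to N5. The methyl stays on N9, a ring nitrogen between N5 and C4. C4 is a ring methylene with its two hydrogens. The other double bond of allene stands outside the ring, from C7 to the unlabelled methylene carbon, so the ester and this exocyclic double bond are attached to neighbouring ring atoms.

For this reaction's class there is a card, counted over 33 reactions that we computed ourselves; as drawn, each is a 1,3-dipolar cycloaddition of a nitrile imine to an alkene, and each has a path that joins its two ends; all of them are computed here along the path that bonds the substituted carbon of the alkene to the carbon end of the dipole, and pair a nitrile imine with a 1,1-disubstituted alkene, allene, a doubly activated cyclic alkene or a doubly activated open-chain alkene. Energies are electronic energies at ωB97M-V/def2-TZVP//B3LYP-D3(BJ)/def2-SVP in the gas phase; a barrier counts from the separated molecules. On the card the middle eight tenths of the barriers run from 3.4 kcal/mol to 11.7 kcal/mol, around a median of 7.8 kcal/mol. How far such an estimate carries, the members show: left out in turn and given the median of the others, they are missed by 3.2 kcal/mol on the mean; for 39% of them the estimate lies within two kcal/mol. Left out in its turn, this reaction is given 7.7 kcal/mol. Calculated, the barrier is 10.7 kcal/mol. Among the card's barriers this one lies inside the span that holds eight of ten. The estimate came out 3.0 kcal/mol too low, a miss about as large as the card's mean error of 3.2 kcal/mol. At the saddle point, for C3-C7 the card's middle eight tenths run from 2.29 Å to 2.45 Å, the card's estimate is 2.35 Å, the calculated length 2.33 Å; for N9-C4 the card's middle eight tenths run from 2.18 Å to 2.43 Å, the card's estimate is 2.36 Å, the calculated length 2.46 Å. Judged by how far the bond changes have come, the transition state is early.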